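`CC(=O)c1ccc([C:6]2=[CH:7][C@@H:4]3O[C@H:8]2[CH:5]=[CH:3]3)cc1`

Two bonds have to break, C4-C7 and C8-C6, and no bond forms between atoms not already joined, in the step `CC(=O)c1ccc([C:6]2=[CH:7][C@@H:4]3O[C@H:8]2[CH:5]=[CH:3]3)cc1>>CC(=O)c1ccc([C:6]#[CH:7])cc1.o1[cH:4][cH:3][cH:5][cH:8]1`. As drawn, from left to right, this step is a retro-Diels-Alder loss of an alkyne from a 7-oxanorbornadiene to a furan. The reactant is a bicycle: a six-membered carbon ring bridged by one oxygen atom. The oxygen atom links the bridgehead carbons C4 and C8. Two carbon bridges run between these bridgeheads: C3 and C5, joined by a double bond, and C7 and C6, joined by a double bond. C4 holds C3 and C7, and C8 holds C5 and C6. C6 bears a benzene ring with an acetyl group in the para position, and C7 bears one hydrogen. Both bonds that have to break therefore tie the pair C6 and C7 to the bridgeheads. That pair leaves as the alkyne, and C6-C7 rises to a triple bond. The ring of the oxygen atom, C4, C3, C5 and C8 stays and becomes the furan: C4-C3 and C5-C8 each rise to a double bond, and C3-C5 drops to a single bond.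

Bonds are followed here by length and order, and the bond orders are of Wiberg's kind, in the IAO basis. For the energies, unless something else is named, an energy here is an electronic energy at B3LYP-D3(BJ)/def2-SVP in the gas phase, and a barrier is counted from the minimum at the reactant end of the path. The pairs to watch along the path are C4 with C7 and C8 with C6: 4% into the stretch of the path in which the bonds change, the electronic energy at B3LYP-D3(BJ)/def2-SVP in the gas phase stands at 10.6 kcal/mol above the minimum at the reactant end of the path; C4-C7 is 1.58 Å long (bond order 0.94), C8-C6 is 1.73 Å long (0.84).

Do C4-C7 and C8-C6 change together or one after the other? Along the path C4-C7 lags behind C8-C6. C8-C6 is half changed at 36% of the stretch of the path in which the bonds change, and C4-C7 is half changed at 59% of that stretch.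

Where on the path does the transition state lie? The transition state lies at 55% of that stretch. Judged by how far the bond changes have come, the transition state is central. How high does it stand? The climb to it is a barrier in electronic energy above the minimum at the reactant end of the path at B3LYP-D3(BJ)/def2-SVP in the gas phase that comes to 34.4 kcal/mol. Beside it stands a barrier in electronic energy above the minimum at the reactant end of the path at ωB97M-V/def2-TZVP//B3LYP-D3(BJ)/def2-SVP in the gas phase that comes to 42.0 kcal/mol.

The bonds to look at next are C4-C7 and C8-C6: 74% into the stretch of the path in which the bonds change, the electronic energy at B3LYP-D3(BJ)/def2-SVP in the gas phase stands at 29.6 kcal/mol above the minimum at the reactant end of the path; C4-C7 is 2.16 Å long (bond order 0.25), C8-C6 is 2.61 Å long (0.11). The point at 74% of that stretch is not the path's end: its energy stands 24.4 kcal/mol above the minimum at the product end of the path. The step has a reaction energy in electronic energy between the minima at the two ends of the path at B3LYP-D3(BJ)/def2-SVP in the gas phase that comes to 5.2 kcal/mol.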